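Bonds to make and break in `O=[C:4]=[CH:3]Br.CCO[CH:1]=[CH2:9]>>CCO[C@H:1]1[C@H:3](Br)[C:4](=O)[CH2:9]1`: C3-C1 and C4-C9 form, C3-C4 drops to a single bond, and C9-C1 drops to a single bond. The step drawn here, read from left to right, is a [2+2] cycloaddition of a ketene with an alkene to a cyclobutanone. Left side, two molecules. `O=[C:4]=[CH:3]Br` is bromoketene: C4 is the central ketene carbon, double-bonded to the oxygen, and C3 is the terminal carbon, carrying the bromine and one hydrogen. `[CH2:9]=[CH:1]OCC` is ethyl vinyl ether: C1 is the vinyl carbon carrying the ethoxy group and one hydrogen, and C9 is the methylene end. Right side, one molecule: `CCO[C@@H:1]1[CH2:9][C:4](=O)[C@H:3]1Br`, with a four-membered carbon ring made of C1, C3, C4 and C9. In that ring C4 is the ketone carbon and C9 is a ring methylene. The bromine on C3 and the ethoxy group on C1 stand on adjacent ring carbons, and C1 and C3 are both drawn as stereocentres with a set configuration. In this class two molecules become one; for both reaction energies the reactant side's energy is taken off the product side's: a difference between the separate, relaxed molecules of the two sides; geometries, harmonic frequencies and energies are all computed at B3LYP-D3(BJ)/def2-SVP in the gas phase. This step has an electronic reaction energy of -31.0 kcal/mol; with zero-point energy it stands at -27.6 kcal/mol: a correction of +3.4 kcal/mol. Every vibration keeps some energy even at absolute zero, its zero-point energy; two molecules end as one, so free motion has turned into further vibrations, and the product side holds more zero-point energy. For the 22,029 computed steps of whatever class in which two molecules become one, the largest with 28 non-hydrogen atoms, around a median of +4.5 kcal/mol, four in five of the corrections lie from +3.4 kcal/mol to +5.6 kcal/mol; for a step whose class is not counted, that gives: electronic reaction energy plus 4.5 kcal/mol, margin 1.1 kcal/mol. That count is mostly of cycloadditions, though, and a whole class of any kind can lie outside its margin. +4.1 kcal/mol is the median correction of 85 counted steps of this one class; four in five of them lie from +3.5 kcal/mol to +5.0 kcal/mol; the step told here stands under that range. The finer rule puts the reaction energy with zero-point energy of a further step of the class at its electronic reaction energy plus 4.1 kcal/mol, margin 0.9 kcal/mol, as far as that range reaches from the median; the margins told here describe the correction's spread, not the reaction energy's accuracy. On this step the coarser rule gives -26.5 kcal/mol against -27.6 kcal/mol computed: 1.1 kcal/mol apart, inside the coarser rule's margin of 1.1 kcal/mol. With the class's median instead, -31.0 kcal/mol plus 4.1 kcal/mol makes -26.9 kcal/mol, 0.7 kcal/mol away from the computed -27.6 kcal/mol, inside the class's margin of 0.9 kcal/mol; here the class's rule comes nearer; a step beyond the end of the class's range that lies nearer the median can still lie inside the class's margin, which is that range's longer side.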